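The forecaster saw the two drawn structures, the list of bonds that change, and the kind of number that was asked for. It saw no energy, no length and no geometry of the saddle point. The reaction is `NN[C:7](=O)[C:8](=[CH2:5])[NH2:6]>>NN[C:7](=O)[CH2:5][C-:8]=[NH2+:6]`.

What happens in the drawing? The carbonyl carbon C7 of the hydrazide group starts out attached to C8, the carbon that also bears the amino nitrogen N6 and the terminal methylene carbon C5. C7-C8 breaks and C7-C5 forms. C7 thus moves from one alkene carbon to its neighbour, and C5, C7 and C8 are the three ring atoms of the transition state. In the product as drawn, C5 is a saturated methylene between C7 and C8, C8 carries a formal negative charge and N6 a formal positive one.

How high would the barrier be? The forecaster reasoned that the shift has no driving force. It reasoned that the reactant is a neutral, conjugated system, and it mistakenly took amino group and carbonyl group to work together across the alkene, when in fact both sit on C8 and are cross-conjugated. The product, it thought, would separate charge with no surroundings to help and would give up that conjugation. The amino group was expected to offer some help to the charge growing on C8, but the forecaster judged that this could not make up for the cost. A very high barrier was therefore expected.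

Where along the path would the saddle point lie? The forecaster argued that a costly step should have a late transition state, one looking like the charged product. The new bond to C5 was expected to be already fairly well made, and the old bond to C8 was expected to be considerably stretched.

Now the calculation, beginning with the geometry. At the saddle point it gives C7-C5 at 1.85 Å and C7-C8 at 1.86 Å at the transition state. For reference, the migrating carbon starts with C7-C8 at 1.52 Å at the reactant end of the path and ends with C7-C5 at 1.54 Å at the product end of the path. As for the course of the path, the path has a single stage.

How far have the bonds changed there? A convention comes in at this point: by bond order is meant the Wiberg bond order in the IAO basis, by charge the IAO charge, at B3LYP-D3(BJ)/def2-SVP. The calculation finds a C7-C5 bond order of 0.49 at the transition state and a C7-C8 bond order of 0.47. The two bonds flanking them show a C8-N6 bond order of 1.34 and a C8-C5 bond order of 1.37. In terms of progress, on average the two forming and breaking bonds stand at 52% of their change in bond order.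

What of the charge on the carbon that C7 leaves? The calculation gives C8 with a charge of 0.06 e at the reactant end of the path and then C8 with a charge of -0.10 e at the transition state.

What does the climb cost? For the energies, unless something else is named, an energy here is an electronic energy at ωB97M-V/def2-TZVP on geometries from B3LYP-D3(BJ)/def2-SVP in the gas phase, and a barrier is counted from the minimum at the reactant end of the path. According to the calculation, the same saddle point gives a barrier in electronic energy above the minimum at the reactant end of the path in the gas phase of 65.3 kcal/mol at B3LYP-D3(BJ)/def2-SVP, 65.3 kcal/mol at M06-2X/def2-TZVP and 64.5 kcal/mol at ωB97M-V/def2-TZVP. The step itself comes out with a reaction energy of 28.8 kcal/mol in electronic energy between the minima at the two ends of the path at ωB97M-V/def2-TZVP//B3LYP-D3(BJ)/def2-SVP in the gas phase.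

The verdicts follow, item by item. On the height: the blind forecast of 58.0 kcal/mol for the barrier in electronic energy above the minimum at the reactant end of the path at ωB97M-V/def2-TZVP//B3LYP-D3(BJ)/def2-SVP in the gas phase came out 6.5 kcal/mol too low. On the place of the saddle point: the blind forecast that the transition state would be late does not hold: the transition state is central. On the bond being made: the blind forecast of 1.85 Å for C7-C5 at the transition state came out exactly right, which counts as a hit. On the bond being given up: the forecast of 2.15 Å for C7-C8 came out 0.29 Å too long.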